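Read the groups off the reacting atoms of this step: `C/[CH:7]=[CH:2]/[CH:9]=[CH:3]/Cl.C[CH:1]=[O:8]>>C[C@@H:7]1[CH:2]=[CH:9][C@H:3](Cl)[C@H:1](C)[O:8]1`. The step drawn here, read from left to right, is a hetero-Diels-Alder reaction of a diene with a heterodienophile. What does each end carry? In the diene, `C/[CH:7]=[CH:2]/[CH:9]=[CH:3]/Cl`, the terminal carbon C7 bears a methyl group and the terminal carbon C3 bears a chlorine, while C2 and C9 between them bear one hydrogen each. In the heterodienophile, `C[CH:1]=[O:8]`, the carbonyl carbon C1 bears a methyl group and a hydrogen. Which bonds change? C3-C1 forms and C7-O8 forms. C1-O8 drops to a single bond, C3-C9 drops to a single bond, C2-C7 drops to a single bond, and C9-C2 rises to a double bond. What is new in the product, `C[C@@H:7]1[CH:2]=[CH:9][C@H:3](Cl)[C@H:1](C)[O:8]1`? A six-membered ring of five carbons and O8, with stereocentres at C7, C3 and C1. The two barriers told here count from the separated molecules; in this class two molecules meet at the saddle point; all at B3LYP-D3(BJ)/def2-SVP in the gas phase, the geometries and harmonic frequencies too. At absolute zero the vibrations still hold energy, the zero-point energy; its change up to the saddle point corrects the electronic barrier. In electronic energy the barrier is 18.0 kcal/mol, with zero-point energy 20.4 kcal/mol: this step's correction comes to +2.4 kcal/mol. +2.0 kcal/mol is the median correction over 630 of the class's steps, and +1.4 kcal/mol to +2.5 kcal/mol holds four in five of them; the step told here lies inside that range. An estimate for a further step of the class: its electronic barrier and 2.0 kcal/mol on top, give or take 0.6 kcal/mol; at least four counted steps in five bear that out. 18.0 kcal/mol plus 2.0 kcal/mol makes 20.0 kcal/mol; computed: 20.4 kcal/mol; the gap, 0.4 kcal/mol, lies inside the margin.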